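Which groups stand on the reacting atoms of `C[C@@H:5]1[O:3][CH:4]=[C:9]1C(=O)C(F)(F)F>>C/[CH:5]=[C:9](\C(=O)C(F)(F)F)[CH:4]=[O:3]`? C5 carries a methyl group and one hydrogen, and it is the one stereocentre drawn in the reactant. C9 carries a trifluoroacetyl group, a ketone carbonyl that bears a trifluoromethyl group, and it has no hydrogen. C4 carries one hydrogen and no other substituent. O3 carries no substituent at all: its two bonds go to C4 and C5.

What is the skeleton of the reactant? O3, C4, C9 and C5 make up a four-membered ring, and that ring holds one double bond, C4-C9. The methyl group therefore stands on the saturated ring carbon, the one bonded to oxygen. The trifluoroacetyl group stands on the alkene carbon next to C5, and the hydrogen of C4 stands on the alkene carbon bonded to oxygen.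

The step drawn here, read from left to right, is a four-electron ring opening of a 2H-oxete.

What does the drawing ask of the bonds? O3-C5 breaks, and it is the one bond of the drawing that is lost. No pair of atoms becomes newly bonded, so the four ring atoms stay joined as a chain that runs C5, C9, C4, O3. C4-C9 drops to a single bond. O3-C4 rises to a double bond. C9-C5 rises to a double bond.

What stands at the other end? The product is an open-chain compound and an isomer of the reactant, since no atom enters or leaves and no hydrogen moves. C4 is now an aldehyde carbon that keeps its hydrogen, with O3 as its carbonyl oxygen. C9 now bears two carbonyl groups, the new formyl group and the trifluoroacetyl group, and it is doubly bonded to C5. C5 keeps its methyl group and its hydrogen, and as a carbon of a double bond it is a stereocentre no more. The trifluoroacetyl group is drawn alike on both sides of the arrow.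

Counted from the minimum at the reactant end of the path, the energies are electronic, at B3LYP-D3(BJ)/def2-SVP in the gas phase; how far a bond has come is measured by the share made of its change in Wiberg bond order from end to end of the path. 19.3 kcal/mol up to the saddle point, -17.2 kcal/mol from end to end of the path. The saddle point has O3-C5 at 2.03 Å (bond order 0.46).

There the breaking bond has come 51% of its way; in its class, 237 steps computed alike, the median is 49% and eight of ten lie between 45% and 58%: this step lies inside that span. These steps split at their median reaction energy, -27.4 kcal/mol: the more downhill half has its saddle points at a median of 48%, the other half at 51%: 3 points apart, the more downhill half the less far along, but step by step the tie is weak (a correlation of +0.34 between reaction energy and progress; under +0.50): in this class the two halves do not part clearly; this step is of the less downhill half. Over 167 classes computed alike the classes' saddle points lie at a median of 26% in the most downhill third of the classes, by their median reaction energies (-107.9 kcal/mol to -35.0 kcal/mol), of 39% in the middle third and of 51% in the third at the uphill end (-7.8 kcal/mol to +38.4 kcal/mol); this step's class, at -27.4 kcal/mol, stands in the middle third; for related steps textbooks know this direction, the more downhill the earlier the saddle point, as the Hammond postulate. On a next step of this step's class allow for 9 points to either side of the class's median: eight of ten or more of its steps lie within that.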